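`FC(F)[CH2:1][OH:7].C/[N:2]=[CH:8]/c1ccccc1Cl`

A difluoromethyl group sits next to one reacting carbon of this case, C1, and an ortho-chlorophenyl ring sits directly on the other, C8: `FC(F)[CH2:1][OH:7].C/[N:2]=[CH:8]/c1ccccc1Cl>>FC(F)[CH:1]=[O:7].C[NH:2][CH2:8]c1ccccc1Cl`. As drawn, from left to right, this step is an uncatalysed transfer of two hydrogens from an alcohol to an imine. On the left stand two molecules. The first is difluoroethanol, `[OH:7][CH2:1]C(F)F`, whose C1 carries the difluoromethyl group, the hydroxyl oxygen O7 and two hydrogens, one of them named H1; O7 in turn carries H7. Both fluorines stand on the carbon bonded to C1. The second molecule is an imine, `C/[N:2]=[CH:8]/c1ccccc1Cl`, in which C8 is double-bonded to N2 and bears the ring and one hydrogen, while N2 bears a methyl group. The chlorine stands on the ring carbon adjacent to the one bonded to C8. On the right stand two molecules again. One is difluoroacetaldehyde, `[O:7]=[CH:1]C(F)F`, in which C1 holds the difluoromethyl group, one hydrogen and O7. The other is an amine, `C[NH:2][CH2:8]c1ccccc1Cl`, in which N2 holds the methyl group, C8 and the former H7, and C8 is a methylene carbon between N2 and the ring. H1 passes from C1 to C8: H1-C1 is lost and H1-C8 forms. H7 passes from O7 to N2: O7-H7 is lost and H7-N2 forms. C1-O7 rises to a double bond, and C8-N2 drops to a single bond. Both levels are run on one set of geometries, from B3LYP-D3(BJ)/def2-SVP; the comparison is of electronic energies in the gas phase; each reaction energy is taken between the separate, relaxed molecules of the two sides. This step's reaction energy reads 5.8 kcal/mol at B3LYP-D3(BJ)/def2-SVP and 6.7 kcal/mol at B3LYP-D3(BJ)/def2-TZVP; the shift is +0.9 kcal/mol. Within the class, over 188 counted steps, the median shift is +2.1 kcal/mol and eight of ten fall between +1.2 kcal/mol and +3.2 kcal/mol; this step, not one of those counted, lies under that span. On a further step of the class, the estimate of the reaction energy at B3LYP-D3(BJ)/def2-TZVP is the value at B3LYP-D3(BJ)/def2-SVP plus 2.1 kcal/mol, allowing 1.1 kcal/mol (how far that span reaches from its median); that margin is on the change of level alone; the margin, 1.1 kcal/mol, is more than half of the median's 2.1 kcal/mol: the rule tells which way the reaction energy shifts rather than by how much. This step by the rule: 5.8 kcal/mol plus 2.1 kcal/mol comes to 7.9 kcal/mol; the value computed at B3LYP-D3(BJ)/def2-TZVP is 6.7 kcal/mol, 1.2 kcal/mol away, outside the margin; without the median shift the two values lie 0.9 kcal/mol apart: on this step the rule widens the gap.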